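`C=C/[CH:3]=[CH:9]\[CH:8]=[CH:6]/[CH2:1]C(F)(F)F`

How high is the barrier for moving H1 from C1 to C3 along this chain, and what does the transition state look like?

The forecaster thought of a thermal sigmatropic hydrogen shift on meeting the two structures. It reasoned that H1 would leave the saturated carbon C1 and arrive at C3 at the other end of the chain.

Let us read those structures slowly. The reactant is `C=C/[CH:3]=[CH:9]\[CH:8]=[CH:6]/[CH2:1]C(F)(F)F` and the product is `C=C[CH2:3]/[CH:9]=[CH:8]\[CH:6]=[CH:1]\C(F)(F)F`. C1 carries H1 and the trifluoromethyl group, and C3 carries the vinyl group. Between them lie C6, C8 and C9. H1-C1 breaks and H1-C3 forms. C6-C8 drops to a single bond and C9-C3 drops to a single bond, while C1-C6 rises to a double bond and C8-C9 rises to a double bond.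

Now follow the forecaster toward a barrier. The forecaster pictured the chain curling until H1 sat between C1 and C3. Both partial bonds to hydrogen would then be in place at once. The trifluoromethyl group on C1 should make H1-C1 somewhat harder to stretch. The vinyl group on C3 should offer a little stabilisation by extending the delocalised system at the transition state. The forecaster argued that folding the flexible chain would add a free-energy cost of its own. The forecaster judged that the vinyl group would pull the barrier down a little and that the folding would push it up a little.

The geometry came next in that reasoning. The forecaster expected a nearly symmetric transition state, with both partial bonds to H1 stretched by a like amount. It reasoned that one unit of conjugation would be lost on the way to the product, which would make the step mildly uphill. That mild climb should push H1 a shade toward C3. The forecaster concluded that the transition state would be central.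

Keep those expectations in mind while we open the calculation. Unless something else is named, an energy here is a free energy (low modes after Grimme, 1 M) at ωB97M-V/def2-TZVP on geometries from B3LYP-D3(BJ)/def2-SVP in the gas phase, and a barrier is counted from the reactant at its lowest located minimum.

For this hydrogen shift the calculation gives a 39.9 kcal/mol barrier in free energy (low modes after Grimme, 1 M) above the reactant at its lowest located minimum at ωB97M-V/def2-TZVP//B3LYP-D3(BJ)/def2-SVP in the gas phase; the blind forecast of 38.0 kcal/mol for the barrier in free energy (low modes after Grimme, 1 M) above the reactant at its lowest located minimum at ωB97M-V/def2-TZVP//B3LYP-D3(BJ)/def2-SVP in the gas phase came out 1.9 kcal/mol too low, which counts as a hit. Across the whole shift, the path runs in one stage. The two ends of the shift are separated by a 4.7 kcal/mol reaction energy in free energy (low modes after Grimme, 1 M) between the separate, relaxed molecules of the two sides at ωB97M-V/def2-TZVP//B3LYP-D3(BJ)/def2-SVP in the gas phase.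

Now let us go bond by bond, beginning with the bond that H1 is leaving. The calculation opens with H1-C1 measuring 1.10 Å at the reactant end of the path. Then comes H1-C1 measuring 1.44 Å at the transition state, and the forecast of 1.45 Å for H1-C1 came out 0.01 Å too long, which counts as a hit. On the arriving side stands H1-C3 measuring 1.45 Å. The forecast of 1.40 Å for H1-C3 came out 0.05 Å too short, which counts as a hit. For the finished bond there is H1-C3 measuring 1.11 Å at the product end of the path.

Lengths tell only part of the story, so we turn to the electrons as well. The charges are IAO charges and the bond orders are of Wiberg's kind, in the IAO basis, at B3LYP-D3(BJ)/def2-SVP. Around the travelling hydrogen the optimised structure has H1-C1 with a bond order of 0.45 at the transition state and H1-C3 with a bond order of 0.44. At the C1 end of the chain stand C1-C6 with a bond order of 1.38 and C6-C8 with a bond order of 1.40. Toward C3 we find C8-C9 with a bond order of 1.52 and C9-C3 with a bond order of 1.30.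

The charges are best read atom by atom, each one beside its starting value. The travelling hydrogen carries H1 with a charge of 0.16 e at the reactant end of the path and H1 with a charge of 0.15 e at the transition state. Its old partner shows C1 with a charge of -0.29 e at the reactant end of the path and C1 with a charge of -0.26 e at the transition state. Its new partner shows C3 with a charge of -0.14 e at the reactant end of the path and C3 with a charge of -0.21 e at the transition state.

How far have the two bonds to hydrogen come? H1-C1 stands at 52% of its change in bond order, and H1-C3 stands at 47% of its change in bond order. Over the whole path, along the path H1-C1 and H1-C3 change together. The two forming and breaking bonds have made 50% of their change in bond order on average at the transition state. As for where the saddle point lies on the path, the blind forecast that the transition state would be central holds: the saddle point is central.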